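On seeing `[N-:4]=[N+:7]=[O:5].C[C:8]#[C:2]C1OCCO1>>C[c:8]1[n:4][n:7][o:5][c:2]1C1OCCO1`, the forecaster thought that the strongly bound linear framework of nitrous oxide would have to bend before any new bond could form. The step drawn here, read from left to right, is a 1,3-dipolar cycloaddition of nitrous oxide to an alkyne. Partner A is `[N-:4]=[N+:7]=[O:5]`, which bears N4, O5 and N7, and partner B is `C[C:8]#[C:2]C1OCCO1`, which bears C2 and C8.

The drawing settles the connectivity. O5-C2 and N4-C8 are the two bonds that form, N7 stays between N4 and O5, and the product is a five-membered ring holding N4, N7, O5, C2 and C8. The methyl group stands on C8, and C2 carries a second ring with two oxygen atoms.

What can be inferred from these structures alone is limited, and the forecast should be read in that light. The forecaster judged partner A a reluctant reagent that would lose part of its stabilisation on bending. It reasoned that the methyl group would be mildly releasing and the ring on C2 mildly withdrawing. The forecaster concluded that partner B should be neither activated nor seriously impeded, and that the barrier should therefore owe its height to the bending of partner A.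

The forecaster expected the two forming bonds to be unequal. It reasoned that N4 would be the more nucleophilic end of partner A (probably a mistake, as in nitrous oxide that end is normally the oxygen) and would pair with C8, which the ring on C2 should leave slightly poorer in electrons. The forecaster inferred that N4-C8 should be the shorter of the two at the saddle point. It argued that O5-C2 should be the longer, on the probably mistaken premise that oxygen should eventually make the weaker bond to C2; in fact a C-O single bond is usually stronger than a C-N one.

On the position of the saddle point, two considerations were weighed. The forecaster reasoned that the strongly exothermic ring closure should pull the saddle point toward the reactants. It also reasoned that the bending of partner A should already deform the geometry appreciably. The forecaster concluded that the transition state should stand in the middle of the path.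

The calculation can now be taken item by item. The path runs in one stage, and the reacting atoms form a ring of five atoms at a saddle point with a single imaginary frequency of 463i cm-1. Among the frontier orbitals of the two molecules, the calculation places the HOMO of partner B at -6.9 eV at B3LYP-D3(BJ)/def2-SVP and the LUMO of partner A at -0.5 eV at B3LYP-D3(BJ)/def2-SVP. The gap from the HOMO of partner A to the LUMO of partner B at B3LYP-D3(BJ)/def2-SVP, 10.2 eV, is larger than the gap from the HOMO of partner B to the LUMO of partner A at B3LYP-D3(BJ)/def2-SVP, 6.4 eV.

For the energies, energies are given in electronic energy at ωB97M-V/def2-TZVP//B3LYP-D3(BJ)/def2-SVP in the gas phase and a barrier is counted from the complex of the two partners, unless something else is named. The climb from that complex comes out as a barrier of 31.7 kcal/mol at ωB97M-V/def2-TZVP//B3LYP-D3(BJ)/def2-SVP in the gas phase, in electronic energy, above the complex of the two partners. The blind forecast of 27.5 kcal/mol for the barrier in electronic energy above the complex of the two partners at ωB97M-V/def2-TZVP//B3LYP-D3(BJ)/def2-SVP in the gas phase was 4.2 kcal/mol too low. The step as a whole comes with a reaction energy of -43.0 kcal/mol at ωB97M-V/def2-TZVP//B3LYP-D3(BJ)/def2-SVP in the gas phase, in electronic energy, between the minima at the two ends of the path.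

The geometry of the saddle point is the next question. The optimised structure has N4-C8 at 2.05 Å at the transition state. The forecast of 2.05 Å for N4-C8 was exactly right, which counts as a hit. The second forming bond appears as O5-C2 at 2.14 Å. The forecast of 2.38 Å for O5-C2 was 0.24 Å too long. For scale, the product structure has O5-C2 at 1.33 Å at the product end of the path and N4-C8 at 1.38 Å.

Lengths alone leave open how far the electronic change has gone, and bond orders address that question. Here, the bond orders are of Wiberg's kind, in the IAO basis and the charges are IAO charges, at B3LYP-D3(BJ)/def2-SVP. The saddle point carries an O5-C2 bond order of 0.27 at the transition state and an N4-C8 bond order of 0.36. Within the two partners, the same structure carries an O5-N7 bond order of 1.43, an N7-N4 bond order of 2.12 and a C2-C8 bond order of 2.42. The imaginary mode adds a view of the motion itself: of the stretching of the two forming bonds in the imaginary mode, O5-C2 makes up 38%. Measured against the whole path, O5-C2 has made 23% of its change in bond order at the transition state, and N4-C8 has made 29% of its change in bond order. On average the two forming bonds stand at 26% of their change in bond order, with a synchronicity of 0.88 at the transition state. As to the place of the saddle point on the path, the blind forecast that the transition state would be central does not hold: the saddle point is early.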